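The forecaster could see the structures, the bonds that change, the level, the medium and what was asked. It could see no number of the calculation. I start from the same place.

The step as drawn is `Cc1cc(-c2ncco2)c[c:6]([N:9]=[N+:7]=[N-:8])[n:3]1>>Cc1cc(-c2ncco2)c[c:6]2[n:9][n:7][n:8][n:3]12`.

I read the drawing. C6 carries the azide chain. N9 is joined to C6, N7 to N9, and N8 ends the chain. N3 is the ring nitrogen beside C6. The methyl group stands on the other carbon beside N3. The oxazolyl group stands on the carbon opposite N3. One bond forms as drawn, N3-N8. No bond breaks as drawn. The product carries a new five-membered ring fused to the six-membered ring. The three nitrogens of the azide chain all end up in that new ring.

As drawn, from left to right, this step is an azide-tetrazole ring closure.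

Now the forecast, step by step. The forecaster reasoned that N3 would use its lone pair to attack N8. It expected the azide chain to bend toward the ring nitrogen. The forecaster thought the lowest reactant minimum would have the azide turned away from N3. It expected a rotation to cost some energy ahead of the closure. The forecaster reasoned that the methyl group would push electron density onto N3 and help the attack. It argued that the oxazolyl group would reduce the availability of the lone pair and raise the barrier somewhat. The forecaster judged these effects together and arrived at a figure for the barrier.

The transition state came next in its reasoning. The forecaster pictured N3 and N8 still well separated but clearly interacting. It inferred a value for the N3-N8 distance at that point. It concluded that the transition state would lie midway along the bond-forming coordinate and be central.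

Now I turn to the calculation. I fix the ground for the energies.

What follows is electronic energy at ωB97M-V/def2-TZVP on geometries from B3LYP-D3(BJ)/def2-SVP in the gas phase, with each barrier counted from the reactant at its lowest located minimum, wherever nothing else is named.

I take the two ends of the path. Between them the calculation has a -6.3 kcal/mol reaction energy in electronic energy between the reactant and the product, each at its lowest located minimum at ωB97M-V/def2-TZVP//B3LYP-D3(BJ)/def2-SVP in the gas phase.

What do the surroundings do to the climb? I try two continuum media.

The barrier, counted from the reactant at its lowest located minimum, falls by 1.9 kcal/mol on the way from the gas phase into the SMD (solvation model based on density) continuum model of acetonitrile, at B3LYP-D3(BJ)/def2-SVP, in electronic energy.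

The barrier, counted from the reactant at its lowest located minimum, falls by 1.3 kcal/mol on the way from the gas phase into the SMD (solvation model based on density) continuum model of toluene, at B3LYP-D3(BJ)/def2-SVP, in electronic energy.

Now the height itself, which I have kept for this point. I go through the methods one at a time.

Level after level on the same structures (the saddle point and the minima on both sides, from B3LYP-D3(BJ)/def2-SVP), the barrier in electronic energy above the reactant at its lowest located minimum in the gas phase reads 19.6 kcal/mol at B3LYP-D3(BJ)/def2-SVP, 17.8 kcal/mol at B3LYP/6-31G(d), 22.9 kcal/mol at M06-2X/def2-TZVP, 21.0 kcal/mol at ωB97X-D/def2-SVP and 19.5 kcal/mol at ωB97M-V/def2-TZVP.

The blind forecast of 23.0 kcal/mol for the barrier in electronic energy above the reactant at its lowest located minimum at ωB97M-V/def2-TZVP//B3LYP-D3(BJ)/def2-SVP in the gas phase lies 3.5 kcal/mol over the calculated value.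

I move on to the geometry. What shape has the path?

The path runs in one stage.

Now the new bond. The new ring is finished with an N3-N8 distance of 1.35 Å at the product end of the path. The transition state has an N3-N8 distance of 2.01 Å at the transition state. For this distance, the forecast of 2.02 Å for N3-N8 is 0.01 Å longer than the calculated value and counts as a hit.

I want the electrons as well as the distances. I need the definitions for that.

Bond orders are Wiberg bond orders in the IAO basis and charges are IAO charges, at B3LYP-D3(BJ)/def2-SVP.

I take the two nitrogens that meet, one at a time. The calculation assigns -0.33 e on N3 at the reactant end of the path and -0.20 e on N3 at the transition state. The end of the azide chain carries -0.13 e on N8 at the reactant end of the path and -0.08 e on N8 at the transition state.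

Now the bonds, all at one point of the path. The computed structure has N3-N8 with a bond order of 0.43, C6-N9 with a bond order of 1.17 and N7-N8 with a bond order of 2.10. How far has the new bond come?

N3-N8 has covered 35% of the way to its product bond order.

On where the transition state stands along the path, the blind forecast that the transition state would be central does not hold: this is an early transition state.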